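The problem as set: take the rearrangement `[H]/N=[C:7](/N)[N:1](C)C[N:4]=[O:6]>>[H]/N=[C:7](/N)[O:6][N:4]1C[N:1]1C`, a single step inside one molecule. How high is the barrier, and how long are N1-N4, C7-O6 and N1-C7 at the transition state? On the convention of the answer: what follows is electronic energy at B3LYP-D3/TZVP in the gas phase wherever nothing else is named, with each barrier counted from the reactant as the data set optimised it on its own. The energies are the RGD1 data set's own, at B3LYP-D3/TZVP; the set assigned the saddle point to this reaction with a trained classifier and reports no path followed from it at a DFT level; bond orders and charges are ours, at B3LYP-D3(BJ)/def2-SVP on the data set's geometries.

Begin with the drawn structures. In the reactant, C7 carries an imino nitrogen, an amino nitrogen and the tertiary nitrogen N1. N1 also holds a methyl group and a methylene carbon, and that methylene carbon is bonded to the nitroso nitrogen N4, which is doubly bonded to O6. In the product, C7 sits on O6, and N1, the methylene carbon and N4 make up a three-membered ring. Three bonds are therefore at issue. N1-N4 forms. C7-O6 forms. N1-C7 breaks. The N4-O6 bond drops to a single bond. The four reacting atoms N1, N4, O6 and C7 form a ring of four at the saddle point.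

What kind of transition state goes with this, and what does it cost? The forecaster reasoned that all three changes would have to happen in one cyclic arrangement, since it thought that neither N1 nor O6 could stand as a charged fragment on its own in the gas phase. The forecaster judged the nitroso oxygen a weak nucleophile, and it thought that C7 was well held by its nitrogen substituents. The forecaster expected the closing of a small ring with two nitrogens to be costly. From the demands of closing that ring while the carbon shifts, it expected both new bonds to be long at the saddle point, and it expected the nitrogen-nitrogen bond to be the shorter of the two.

Now the geometry. The calculation gives N1-N4 at 1.52 Å and C7-O6 at 1.89 Å and N1-C7 at 1.74 Å at the transition state. On the nitrogen-nitrogen distance: the forecast of 1.90 Å for N1-N4 came out 0.38 Å too long. On the carbon-oxygen distance: the forecast of 2.00 Å for C7-O6 came out 0.11 Å too long, which counts as a hit.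

How far has each bond come? A word on terms: by bond order is meant the Wiberg bond order in the IAO basis, by charge the IAO charge, at B3LYP-D3(BJ)/def2-SVP on the data set's geometries. For the ring-closing bond the calculation gives an N1-N4 bond order of 0.87 at the transition state, and for the new bond to oxygen a C7-O6 bond order of 0.39. The breaking bond shows an N1-C7 bond order of 0.57, and the former nitroso bond shows an N4-O6 bond order of 1.08. In shares of the change, N1-N4 has made 87% of its change in bond order, and C7-O6 has made 39% of its change in bond order. For the breaking bond, N1-C7 has made 46% of its change in bond order. Comparing the two forming bonds, at the transition state, N1-N4 is further along than C7-O6. Against the breaking bond, at the transition state, N1-N4 is further along than N1-C7. Averaged, the three forming and breaking bonds have made 58% of their change in bond order on average at the transition state, and this is a central transition state. The calculation also gives a synchronicity of 0.75 at the transition state.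

Where does the charge sit in the four-membered ring? The calculation finds C7 with a charge of 0.40 e at the transition state and O6 with a charge of -0.51 e. The two nitrogens show N1 with a charge of -0.02 e and N4 with a charge of 0.00 e.

Last, the energies. For the forward step the calculation gives a 69.9 kcal/mol barrier in electronic energy at B3LYP-D3/TZVP in the gas phase (above the reactant as the data set optimised it on its own). On the height: the blind forecast of 44.0 kcal/mol for the barrier in electronic energy at B3LYP-D3/TZVP in the gas phase (above the reactant as the data set optimised it on its own) came out 25.9 kcal/mol too low. Between the two sides the calculation gives a reaction energy of 21.2 kcal/mol in electronic energy at B3LYP-D3/TZVP in the gas phase (between the molecules of the two sides, each as the data set optimised it on its own). For the way back it gives a 48.7 kcal/mol reverse barrier in electronic energy at B3LYP-D3/TZVP in the gas phase (above the product as the data set optimised it on its own).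

In short: a barrier of 69.9 kcal/mol in electronic energy at B3LYP-D3/TZVP in the gas phase (above the reactant as the data set optimised it on its own); N1-N4 at 1.52 Å and C7-O6 at 1.89 Å and N1-C7 at 1.74 Å at the transition state.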